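`C/[N:4]=[C:6](\C)[O:3][C:1](=O)c1cccc(Cl)c1>>C[N:4]([C:6](C)=[O:3])[C:1](=O)c1cccc(Cl)c1`

`COc1ccc([C:1](=O)[O:3]/[C:6](C)=[N:4]/C)cc1>>COc1ccc([C:1](=O)[N:4](C)[C:6](C)=[O:3])cc1`

The two reactions drawn here belong to one class: read from left to right, each is a Mumm rearrangement.

One thing changes between the two structures: the aryl group on C1, a 3-chlorophenyl ring in the 3-chlorophenyl member and a 4-methoxyphenyl ring in the 4-methoxyphenyl member. That ring is bonded directly to C1, an atom that gains one bond and loses another. The substituents themselves are further off. In the 3-chlorophenyl member the chlorine stands meta to the ring carbon attached to C1, and in the 4-methoxyphenyl member the methoxy group stands para to that carbon.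

The rest is common to both reactants. C1 is a carbonyl carbon, and it is joined through O3 to C6. C6 carries a methyl group and a double bond to N4, and N4 carries a methyl group of its own. Each reactant is an open-chain isoimide.

In both members N4-C1 forms and O3-C1 breaks. C1 keeps its carbonyl oxygen and its aryl ring, and it ends up on N4 in place of O3. C6-N4 drops to a single bond and C6-O3 rises to a double bond, and O3 becomes the carbonyl oxygen of C6.

Each product is an imide. Its N4 bears the methyl group, the acetyl group built on C6, and the C1 carbonyl with that member's aryl ring.

For either member a barrier is the height above the reactant at its lowest located minimum; a gap is called only where it is larger than 1.0 kcal/mol; every barrier below is an electronic energy in the gas phase; the energies at both levels rest on the geometries optimised at B3LYP-D3(BJ)/def2-SVP.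

At B3LYP-D3(BJ)/def2-SVP the calculation gives 20.8 kcal/mol for the 3-chlorophenyl member and 21.9 kcal/mol for the 4-methoxyphenyl member; the 3-chlorophenyl member's is the lower by 1.1 kcal/mol.

At B3LYP-D3(BJ)/def2-TZVP one finds a barrier of 20.6 kcal/mol for the 3-chlorophenyl member and of 21.4 kcal/mol for the 4-methoxyphenyl member: the two lie 0.8 kcal/mol apart, too close to call.

The barriers move by -0.2 kcal/mol for the 3-chlorophenyl member and by -0.5 kcal/mol for the 4-methoxyphenyl member between B3LYP-D3(BJ)/def2-SVP and B3LYP-D3(BJ)/def2-TZVP: the gap (the 4-methoxyphenyl member's barrier less the 3-chlorophenyl member's) goes from +1.1 kcal/mol to +0.8 kcal/mol and so moves by 0.3 kcal/mol.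

For the 136 pairs counted in this class, which 109 reactions make up, a gap moves by 0.2 kcal/mol in the median where a barrier moves by 0.5 kcal/mol (sizes alone), and by 0.4 kcal/mol or less in eight pairs of ten; where the gap is called at B3LYP-D3(BJ)/def2-SVP, in 70 pairs, the order holds at B3LYP-D3(BJ)/def2-TZVP in 67, turns in none and is too close to call in 3; the count holds this pair too.

For a further pair of this class, the gap at B3LYP-D3(BJ)/def2-SVP carries over to B3LYP-D3(BJ)/def2-TZVP as it is, within 0.4 kcal/mol in eight cases of ten; against a gap's 0.2 kcal/mol, a barrier's own median move is 0.5 kcal/mol: twice as much or more; what is counted is how the change of level carries through a pair, not the error of either level.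

Worked on this pair: a move of 0.3 kcal/mol, within the 0.4 kcal/mol that eight of ten keep; and the order that is called at B3LYP-D3(BJ)/def2-SVP cannot be called at B3LYP-D3(BJ)/def2-TZVP.

How often such an estimate holds was counted on some computed cases of the class; for further cases it may hold less often.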